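Notes on this one. Bonds to make in `CCOC(=O)[C:3]#[N+:1][S-:6].C/[CH:8]=[N:2]/C>>CCOC(=O)[C:3]1=[N:1][S:6][N:2](C)[C@@H:8]1C`: C3-C8 and S6-N2. Nothing is drawn as breaking outright, but C8-N2 drops to a single bond, and C3-N1 is drawn triple on the left and double on the right. The step drawn here, read from left to right, is a 1,3-dipolar cycloaddition of a nitrile sulfide to an imine. This way round is one of two ways in which these two partners could add; calculation alone does not settle which way such partners take in an experiment.

Reading the partners, atom by atom. In `CCOC(=O)[C:3]#[N+:1][S-:6]` the chain runs C3, N1, S6: C3 carries the ester group, N1 carries the formal plus charge, and S6, at the open end of the chain, carries the formal minus charge. In `C/[CH:8]=[N:2]/C` the double bond joins C8 and N2; C8 carries a methyl group and one hydrogen, and N2 carries a methyl group. So C3 ends up bonded to C8, and S6 to N2. N1 gets no new partner: it is bonded to C3 and S6 on both sides of the arrow. On the right, `CCOC(=O)[C:3]1=[N:1][S:6][N:2](C)[C@@H:8]1C` holds a five-membered ring. Going round it: C3, N1, S6, N2, C8, then back to C3. The ester group stays on C3, and C8 keeps its methyl group and its hydrogen, now as a stereocentre. N2 ends with three single bonds, to S6, to C8 and to its methyl group. The formal charges of the left partner are gone on the right.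

Open for the path: the place of the transition state, its height, how far the forming bonds have come there, and the energy at the product end. Conventions for these notes: here the level is B3LYP-D3(BJ)/def2-SVP in the gas phase, energies are told in electronic energy and a barrier is measured from the complex of the two partners, save where something else is named; by bond order is meant the Wiberg bond order in the IAO basis, by charge the IAO charge. The path runs in one stage.

The two bonds to watch are C3-C8 and S6-N2: 4% of the way along the stretch of the path in which the bonds change, the electronic energy at B3LYP-D3(BJ)/def2-SVP in the gas phase lies 8.8 kcal/mol above the complex of the two partners; C3-C8 measures 2.53 Å (bond order 0.06), S6-N2 measures 2.88 Å (0.05).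

Where does the transition state lie? The transition state is reached at 38% of the stretch of the path in which the bonds change. How high is it? The calculation gives a barrier of 15.4 kcal/mol at B3LYP-D3(BJ)/def2-SVP in the gas phase, in electronic energy, above the complex of the two partners, and beside it a barrier of 18.2 kcal/mol at ωB97M-V/def2-TZVP//B3LYP-D3(BJ)/def2-SVP in the gas phase, in electronic energy, above the complex of the two partners. How far have the two forming bonds come there? The two forming bonds have made 33% of their change in bond order at the transition state, on average: by that measure (under 40% early, over 60% late) it is early; where it lies on the way, in per cent of the stretch, is another measure.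

Back to C3-C8 and S6-N2: 100% of the way along the stretch of the path in which the bonds change, the electronic energy at B3LYP-D3(BJ)/def2-SVP in the gas phase lies 18.2 kcal/mol below the complex of the two partners; C3-C8 measures 1.54 Å (bond order 0.95), S6-N2 measures 1.98 Å (0.85).

From the point at 100% of that stretch the energy has 7.0 kcal/mol yet to fall to the minimum at the product end of the path. The step comes with a -25.2 kcal/mol reaction energy at B3LYP-D3(BJ)/def2-SVP in the gas phase, in electronic energy, between the minima at the two ends of the path. With the geometries unchanged, a better level, ωB97M-V/def2-TZVP, gives this step a reaction energy of -38.2 kcal/mol.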